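`c1ccc([NH2+:7][BH3-:5])cc1.C/[CH:8]=[N:3]/C>>c1ccc([NH:7][BH2:5])cc1.C[CH2:8][NH:3]C`

`Fc1cccc([NH2+:7][BH3-:5])c1.C/[CH:8]=[N:3]/C>>Fc1cccc([NH:7][BH2:5])c1.C[CH2:8][NH:3]C`

As drawn, from left to right, either reaction is a transfer of two hydrogens from an amine borane to an imine.

A single fluorine atom, in place of one ring hydrogen, separates the 3-fluorophenyl member from the phenyl member. In each, the amine borane has a nitrogen, N7, carrying the aromatic ring, two hydrogens (H7 among them) and a boron, B5, which bears three hydrogens (H5 among them); N7 is drawn with a positive formal charge and B5 with a negative one. The partner is the same imine in both members: C8 carries a methyl group and one hydrogen and is double-bonded to N3, which carries a second methyl group. Two bonds break, H7-N7 and B5-H5, and two form, H7-N3 and H5-C8, so H7 passes from nitrogen to nitrogen and H5 from boron to carbon. C8-N3 drops to a single bond. The fluorine sits on the ring carbon meta to the carbon bonded to N7: two ring carbons lie between it and N7, and it stands on no atom whose bonds change and next to none. The products are ethylmethylamine, with the former H5 on C8 and the former H7 on N3, and an aminoborane in which N7 carries the ring and one hydrogen and B5 two hydrogens.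

Each structure is the one optimised at B3LYP-D3(BJ)/def2-SVP, whatever the level of its energy; no lower barrier is named where the two lie within 1.0 kcal/mol; both members' barriers are counted from the separated molecules; every barrier below is an electronic energy in the gas phase. The phenyl member's barrier stands at 9.9 kcal/mol and the 3-fluorophenyl member's at 8.2 kcal/mol at M06-2X/def2-TZVP; the gap is 1.7 kcal/mol, and the lower barrier is the 3-fluorophenyl member's. The barriers at ωB97M-V/def2-TZVP are 10.2 kcal/mol for the phenyl member and 8.5 kcal/mol for the 3-fluorophenyl member; the gap is 1.7 kcal/mol, and the lower barrier is the 3-fluorophenyl member's. The change from M06-2X/def2-TZVP to ωB97M-V/def2-TZVP moves the phenyl member's barrier by +0.3 kcal/mol and the 3-fluorophenyl member's by +0.3 kcal/mol; the gap, the 3-fluorophenyl member's barrier less the phenyl member's, stays at -1.7 kcal/mol: no move, to the tenth. Taking the counted pairs of the class together, 148 pairs of 122 reactions, a barrier's move has a median size of 1.8 kcal/mol, a gap's move one of 0.3 kcal/mol, and eight of ten gaps move by no more than 0.6 kcal/mol; the order that is called at M06-2X/def2-TZVP, in 90 pairs, stands at ωB97M-V/def2-TZVP in 80, is turned round in none and is too close to call in 10; this pair is among those counted. As for a further pair of this class, the gap at M06-2X/def2-TZVP carries over to ωB97M-V/def2-TZVP as it is, within 0.6 kcal/mol in eight cases of ten; the barriers themselves move at least twice as far: 1.8 kcal/mol in the median against 0.3 kcal/mol; none of these numbers says how accurate either level is. With 0.0 kcal/mol, the move of this pair's gap lies within the 0.6 kcal/mol that eight of ten keep; the order of the two holds, with the 3-fluorophenyl member the lower at M06-2X/def2-TZVP as at ωB97M-V/def2-TZVP.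

How often such an estimate holds was counted on some computed cases of the class; for further cases it may hold less often.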